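`c1ccc([C:5]#[N+:2][S-:7])cc1.CO/[CH:3]=[CH:4]\C`

Notes for later, so I can rebuild this from the drawings alone.

Start with what sits on the reacting atoms. C5 carries a phenyl ring and is drawn with a triple bond to N2. N2 bears the formal plus charge and has S7 as its other neighbour. S7 bears the formal minus charge, and N2 is the only atom bonded to it. In the other partner, C3 and C4 are joined by a double bond. C3 carries a methoxy group through its oxygen, C4 carries a methyl group, and each of these two carbons also has one hydrogen.

The reaction as drawn: `c1ccc([C:5]#[N+:2][S-:7])cc1.CO/[CH:3]=[CH:4]\C>>CO[C@@H:3]1[C:5](c2ccccc2)=[N:2][S:7][C@@H:4]1C`.

The step drawn here, read from left to right, is a 1,3-dipolar cycloaddition of a nitrile sulfide to an alkene.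

Now the bookkeeping. Two bonds form: C5-C3 and S7-C4. The product has a five-membered ring. Going round it: C3, C5, N2, S7, C4, back to C3. C5-N2 is drawn triple on the left and double on the right. C3-C4 drops to a single bond. In the product, the methoxy group stays on C3, next to the phenyl-bearing C5. The methyl group stays on C4, which is bonded to S7. The product as drawn has no formal charges, and C3 and C4 are drawn as stereocentres.

Ground rules for these notes: the level is B3LYP-D3(BJ)/def2-SVP in the gas phase, the energies are given in electronic energy and a barrier is counted from the complex of the two partners, unless something else is named. Also, charges are IAO charges and bond orders are Wiberg bond orders in the IAO basis. The path has a single stage.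

Where does the transition state lie? The transition state comes at 37% of the stretch of the path in which the bonds change.

How far have the two forming bonds come there? At the transition state the two forming bonds stand, on average, at 33% of their change in bond order; under 40% counts as early and over 60% as late, so it is early; the per cent of the stretch measures something else, the place on the way.

Now the atoms themselves: look at C5 facing C3, and S7 facing C4. Once 37% of the stretch of the path in which the bonds change lies behind, the electronic energy at B3LYP-D3(BJ)/def2-SVP in the gas phase has come to 18.8 kcal/mol above the complex of the two partners; C5-C3 measures 2.17 Å (bond order 0.32), S7-C4 measures 2.65 Å (0.30).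

How high is the climb? It comes out as an 18.8 kcal/mol barrier in electronic energy above the complex of the two partners at B3LYP-D3(BJ)/def2-SVP in the gas phase. Beside it stands a 20.7 kcal/mol barrier in electronic energy above the complex of the two partners at ωB97M-V/def2-TZVP//B3LYP-D3(BJ)/def2-SVP in the gas phase.

Back to C5-C3 and S7-C4 on the other side of the transition state. Once 75% of the stretch of the path in which the bonds change lies behind, the electronic energy at B3LYP-D3(BJ)/def2-SVP in the gas phase has come to 0.2 kcal/mol below the complex of the two partners; C5-C3 measures 1.70 Å (bond order 0.83), S7-C4 measures 2.38 Å (0.74).

The path goes on beyond the point at 75% of that stretch: the energy there is still 29.9 kcal/mol above the minimum at the product end of the path. The calculation gives a reaction energy that comes to -30.1 kcal/mol in electronic energy between the minima at the two ends of the path at B3LYP-D3(BJ)/def2-SVP in the gas phase. This step's reaction energy is better taken from ωB97M-V/def2-TZVP, which on the same geometries gives -39.8 kcal/mol.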